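`Fc1cccc(/[N:5]=[CH:8]/[C:6]2=[C:7]([CH3:3])CCC2)c1`

Start with the bonds to be made and broken: H3-N5 forms and H3-C3 breaks, as you go from `Fc1cccc(/[N:5]=[CH:8]/[C:6]2=[C:7]([CH3:3])CCC2)c1` to `Fc1cccc([NH:5]/[CH:8]=[C:6]2/CCC[C:7]2=[CH2:3])c1`. Where do these atoms sit? C3 is a methyl carbon on C7, and H3 is one of its three hydrogens. C7 is double-bonded to C6 in the carbocycle, C6 carries C8, and C8 is double-bonded to N5. N5 bears the fluorophenyl ring and, in the reactant, no hydrogen at all.

Now trace the chain from C3 through C7, C6 and C8 to N5. You count five atoms, and H3 starts on one end of that chain and finishes on the other. What happens to the bonds in between? Read them off the product. C3-C7 rises to a double bond. C6-C8 rises to a double bond. C7-C6 drops to a single bond. C8-N5 drops to a single bond. C3 ends up as a methylene end with two hydrogens, and N5 now carries the former H3. The fluorophenyl ring comes through as drawn, and no ring opens or closes.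

So what do you call this step? The step drawn here, read from left to right, is a [1,5] sigmatropic shift of hydrogen from a methyl group, cis to the imine carbon and facing the lone pair of nitrogen, to the nitrogen of a 1-azadiene, giving a dienamine. Along the path the bonds change in one stage.

Before you walk along the path, you need two conventions. For energies, unless the sentence names something else, read every energy as electronic energy at B3LYP-D3(BJ)/def2-SVP in the gas phase and every barrier as measured from the minimum at the reactant end of the path. For bonds, the charges are IAO charges and the bond orders are of Wiberg's kind, in the IAO basis.

Take H3 and its two neighbours, N5 and C3, and keep your eye on them. Once 25% of the stretch of the path in which the bonds change lies behind, the electronic energy at B3LYP-D3(BJ)/def2-SVP in the gas phase has come to 18.9 kcal/mol above the minimum at the reactant end of the path; H3-N5 measures 1.60 Å (bond order 0.17), H3-C3 measures 1.17 Å (0.74).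

Where does the transition state lie? 41% of the stretch of the path in which the bonds change lies before the transition state.

How high does it stand? The calculation gives a 26.0 kcal/mol barrier in electronic energy above the minimum at the reactant end of the path at B3LYP-D3(BJ)/def2-SVP in the gas phase, beside a 29.8 kcal/mol barrier in electronic energy above the minimum at the reactant end of the path at ωB97M-V/def2-TZVP//B3LYP-D3(BJ)/def2-SVP in the gas phase.

And how far have the two bonds changed at that saddle point? At the transition state the two forming and breaking bonds stand, on average, at 50% of their change in bond order; under 40% counts as early and over 60% as late, so it is central; the per cent of the stretch measures something else, the place on the way.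

Now stay with H3 between N5 and C3, on the far side of the transition state. Once 76% of the stretch of the path in which the bonds change lies behind, the electronic energy at B3LYP-D3(BJ)/def2-SVP in the gas phase has come to 12.4 kcal/mol above the minimum at the reactant end of the path; H3-N5 measures 1.03 Å (bond order 0.79), H3-C3 measures 1.82 Å (0.08).

The point at 76% of that stretch is not the path's end: its energy stands 10.0 kcal/mol above the minimum at the product end of the path. The step has a reaction energy that comes to 2.4 kcal/mol in electronic energy between the minima at the two ends of the path at B3LYP-D3(BJ)/def2-SVP in the gas phase.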